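Take a look at the step we have today: `COc1ccc([C:4]([CH2:9][O:8][CH:7]=[CH2:5])=[CH2:1])cc1>>COc1ccc([C:4](=[CH2:9])[CH2:1][CH2:5][CH:7]=[O:8])cc1`. The forecaster thought at once of a cyclic array of six atoms: C1, C4, C9, O8, C7 and C5. The step drawn here, read from left to right, is a Claisen-type [3,3]-sigmatropic rearrangement of an allyl vinyl or allyl aryl ether, sulfide or amine.

Now read the drawing with me. O8 is joined to C9 and to C7. C7 carries the vinyl end C5. C9 sits on C4, and C4 also holds the methylene end C1 and the para-methoxyphenyl group. What has to happen to these atoms? C5-C1 forms and O8-C9 breaks. C7-O8 rises to a double bond, and so does C9-C4. C5-C7 drops to a single bond, and so does C4-C1. The vinyl ether end therefore leaves the step as an aldehyde.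

What would you make of this with only the structures in front of you? The forecaster reasoned that a boat arrangement of the six atoms would cost more energy than a chair. What about the aryl group on C4? The forecaster expected the growing double bond between C4 and C9 to be conjugated with the ring, and that should stabilise the transition state a little. The forecaster judged the methoxy group too remote to add much. The forecaster reasoned its way from these effects to a figure for the barrier. And the lengths of the changing bonds? The forecaster expected the breaking O8-C9 bond to be clearly stretched at the transition state. The forecaster thought the forming C5-C1 distance would still be long, and it reasoned that a boat would make that distance a bit longer than a chair would. Overall, the forecaster expected a central transition state.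

Turn now to the calculation, and take the carbon-oxygen bond that breaks. The optimised structures have O8-C9 measuring 1.42 Å at the reactant end of the path, and then O8-C9 measuring 1.95 Å at the transition state. The forecast of 1.95 Å for O8-C9 turned out exactly right, which counts as a hit.

What of the new carbon-carbon bond? Here the path gives C5-C1 measuring 1.54 Å at the product end of the path, and then C5-C1 measuring 2.38 Å at the transition state. For this bond, the forecast of 2.35 Å for C5-C1 turned out 0.03 Å too short, which counts as a hit.

Next you need a convention: charges are IAO charges and bond orders are Wiberg bond orders in the IAO basis, at B3LYP-D3(BJ)/def2-SVP. How far has each of the two bonds come at the saddle point? You find a C5-C1 bond order of 0.31 at the transition state and an O8-C9 bond order of 0.41. Measured along the whole path, C5-C1 stands at 31% of its change in bond order, and O8-C9 stands at 56% of its change in bond order. On average the two forming and breaking bonds stand at 44% of their change in bond order. The blind forecast that the transition state would be central holds: the saddle point is central. Along the path C5-C1 lags behind O8-C9.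

Look at the other bonds of the ring as well. Around C7 you read a C7-O8 bond order of 1.40 at the transition state and a C5-C7 bond order of 1.52. Around C4 you read a C9-C4 bond order of 1.36 and a C4-C1 bond order of 1.48.

What do the atoms at the ends of the two key bonds carry? On the oxygen side, the calculation pairs O8 with a charge of -0.33 e at the reactant end of the path with O8 with a charge of -0.43 e at the transition state. Its old partner has C9 with a charge of -0.04 e at the reactant end of the path and C9 with a charge of -0.12 e at the transition state. At the new bond you have C5 with a charge of -0.40 e at the reactant end of the path and C5 with a charge of -0.33 e at the transition state, and across from it C1 with a charge of -0.31 e at the reactant end of the path and C1 with a charge of -0.22 e at the transition state. Is there anything on the way between the two ends? The path has a single stage.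

Now for the energies, and here you need the ground rules: the level is ωB97M-V/def2-TZVP//B3LYP-D3(BJ)/def2-SVP in the gas phase, the energies are given in electronic energy and a barrier is counted from the minimum at the reactant end of the path, unless something else is named. The path computed for this step runs through the boat saddle point. Start with the two ends of the path, where you find a reaction energy of -17.3 kcal/mol between the minima at the two ends of the path, in electronic energy at ωB97M-V/def2-TZVP//B3LYP-D3(BJ)/def2-SVP in the gas phase. Does a surrounding medium move the climb? Going from the gas phase to the SMD (solvation model based on density) continuum model of toluene at B3LYP-D3(BJ)/def2-SVP, in electronic energy, moves the barrier, counted from the reactant at its lowest located minimum, by 0.8 kcal/mol: the two values count as about the same. Going from the gas phase to the SMD (solvation model based on density) continuum model of acetonitrile at B3LYP-D3(BJ)/def2-SVP, in electronic energy, moves the barrier, counted from the reactant at its lowest located minimum, by 0.7 kcal/mol: the two values count as about the same.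

How high is the climb itself? Level after level on the same structures (the saddle point and the minima on both sides, from B3LYP-D3(BJ)/def2-SVP), the barrier in electronic energy above the minimum at the reactant end of the path in the gas phase reads 29.5 kcal/mol at B3LYP-D3(BJ)/def2-SVP, 32.4 kcal/mol at PBE0-D3(BJ)/def2-SVP, 31.1 kcal/mol at PBE0-D3(BJ)/def2-TZVP, 35.0 kcal/mol at ωB97X-D/def2-TZVP and 34.8 kcal/mol at ωB97M-V/def2-TZVP. The blind forecast of 34.0 kcal/mol for the barrier in electronic energy above the minimum at the reactant end of the path at ωB97M-V/def2-TZVP//B3LYP-D3(BJ)/def2-SVP in the gas phase turned out 0.8 kcal/mol too low, which counts as a hit.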